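Start with the groups in `C[C:3]#[N+:1][N-:5]/[CH:6]=[N:9]/C(F)(F)F>>C[c:3]1[n:1][n:5][cH:6][n:9]1C(F)(F)F`: a methyl group sits on C3, a trifluoromethyl group on N9, and a single hydrogen on C6. As drawn, from left to right, this step is a ring closure of an N-imidoyl nitrile imine to a 4H-1,2,4-triazole. Each side holds one molecule. The one on the left is an open chain with C3 and N9 at its two ends. C3 is triple-bonded to N1, which bears a formal plus charge, and the neighbouring N5 bears a formal minus charge; C6 is double-bonded to N9. The molecule on the right has a five-membered ring and no formal charges. Of the five ring atoms, three are nitrogen and two are carbon. One bond is new on the product side: C3-N9 forms and closes the ring. None breaks outright as drawn; the other changes are changes of drawn bond order. C3-N1, triple on the left, is a double bond on the right. N5-C6, single on the left, rises to a double bond. C6-N9 drops to a single bond. Each of C3 and N9 has two heavy-atom neighbours on the left and three on the right. The two reaction energies told here are taken between the reactant and the product, each at its lowest located minimum, as the product side's energy less the reactant side's; energies, geometries and harmonic frequencies alike come from B3LYP-D3(BJ)/def2-SVP, gas phase; throughout this class one molecule becomes another; each species counts as an ideal gas at 1 atm, 298.15 K. The correction of this step is +4.1 kcal/mol: its reaction energy is -41.4 kcal/mol in electronic energy and -37.3 kcal/mol in free energy. Of this correction +0.9 kcal/mol is zero-point energy and thermal enthalpy and +3.2 kcal/mol the entropy term. Taking every class together, over 14,077 computed steps in which one molecule becomes another, none larger than 26 non-hydrogen atoms, the corrections centre on a median of 0.0 kcal/mol, with four in five between -1.7 kcal/mol and +2.8 kcal/mol; so a step of no known class is estimated by its electronic reaction energy unchanged, with 2.8 kcal/mol as the margin. Counting this class alone, 33 steps give a median correction of +4.6 kcal/mol, four in five between +4.1 kcal/mol and +6.1 kcal/mol; this step lies at the lower end of that range. With the class known, add 4.6 kcal/mol to a further step's electronic reaction energy to get the one in free energy, with a margin of 1.5 kcal/mol, that range's farthest reach from its median; both margins are on the correction between the two kinds of energy, neither on the level's own error. Worked on this step, the rule by the count of molecules keeps -41.4 kcal/mol; computed: -37.3 kcal/mol; 4.1 kcal/mol apart, outside the count's margin of 2.8 kcal/mol. Worked with the class's median, -41.4 kcal/mol plus 4.6 kcal/mol comes to -36.8 kcal/mol, 0.5 kcal/mol from the computed -37.3 kcal/mol, inside the class's margin of 1.5 kcal/mol; on this step the class's rule is the closer of the two.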